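Take nothing on trust, and start at the reactant end of the path, with the structures as drawn: `C[B:9](C)[C@H:3]1[CH:7]=[CH:5][CH:8]=[C:2]1Br>>C[B:9](C)[C@@H:7]1[CH:3]=[C:2](Br)[CH:8]=[CH:5]1`. As drawn, from left to right, this step is a [1,5]-sigmatropic shift of a boryl group around a cyclopentadiene ring.

Read the left side atom by atom. The ring has five carbon atoms. C3 is the one ring atom with no double bond; it holds a hydrogen and the boron atom B9, which also carries two methyl groups. Going round from C3, the ring runs through C7, C5, C8 and C2 and back to C3. Double bonds join C7 to C5 and C8 to C2. Bromine stands on C2, next to C3.

Now the right side. B9 stands on C7, with its two methyl groups, and C7 holds a hydrogen. Double bonds now join C3 to C2 and C5 to C8. Bromine has stayed on C2, which is now one atom removed from the carbon that holds boron.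

What must change? B9-C7 forms and B9-C3 breaks. C3 and C7 are neighbours in the ring, so boron moves by one ring position. In the drawing, C3-C2 rises to a double bond and C5-C8 rises to a double bond. C7-C5 drops to a single bond, and C8-C2 drops to a single bond.

Any number needs its terms stated. Energies come with a convention: unless something else is named, an energy here is an electronic energy at B3LYP-D3(BJ)/def2-SVP in the gas phase, and a barrier is counted from the minimum at the reactant end of the path. Bond orders are Wiberg bond orders in the IAO basis. The path runs in one stage.

Where, then, does the transition state lie? The transition state comes at 42% of the stretch of the path in which the bonds change. What do B9-C7 and B9-C3 measure at that point, and at what energy? 42% into the stretch of the path in which the bonds change, the electronic energy at B3LYP-D3(BJ)/def2-SVP in the gas phase stands at 4.7 kcal/mol above the minimum at the reactant end of the path; B9-C7 is 1.78 Å long (bond order 0.54), B9-C3 is 1.79 Å long (0.52).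

How high is the climb, and how does it stand at a second level? The calculation finds a barrier in electronic energy above the minimum at the reactant end of the path at B3LYP-D3(BJ)/def2-SVP in the gas phase that comes to 4.7 kcal/mol. Beside it stands a barrier in electronic energy above the minimum at the reactant end of the path at ωB97M-V/def2-TZVP//B3LYP-D3(BJ)/def2-SVP in the gas phase that comes to 4.3 kcal/mol.

How far have the bond changes come at that saddle point? Judged by how far the bond changes have come at the transition state, 52% on average (under 40% early, over 60% late), the transition state is central; the per cent of the stretch says where it lies on the way, which is another measure.

And at the end of that stretch, what do B9-C7 and B9-C3 measure? 100% into the stretch of the path in which the bonds change, the electronic energy at B3LYP-D3(BJ)/def2-SVP in the gas phase stands at 1.8 kcal/mol above the minimum at the reactant end of the path; B9-C7 is 1.63 Å long (bond order 0.83), B9-C3 is 2.18 Å long (0.18). For the step as a whole the calculation finds a 1.3 kcal/mol reaction energy in electronic energy between the minima at the two ends of the path at B3LYP-D3(BJ)/def2-SVP in the gas phase.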